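`CC(=O)OC[C:2](=[C:6]=[O:5])[C:9](C)=[O:8].FC(F)(F)[CH:10]=[O:7]`

What does swapping a hydrogen on C10 for a trifluoromethyl group do to this ring closure?

Let us begin with what both reactions share. Each starts from the same molecule, `CC(=O)OC[C:2](=[C:6]=[O:5])[C:9](C)=[O:8]`, and the trifluoromethyl case is drawn as `CC(=O)OC[C:2](=[C:6]=[O:5])[C:9](C)=[O:8].FC(F)(F)[CH:10]=[O:7]>>CC(=O)OC[C:2]1=[C:9](C)[O:8][C@H:10](C(F)(F)F)[O:7][C:6]1=[O:5]`. In both reactions O8-C10 forms and C6-O7 forms, and the product has a six-membered ring made of C2, C9, O8, C10, O7 and C6.

The one difference is the group on C10. The partner `FC(F)(F)[CH:10]=[O:7]` carries a trifluoromethyl group there, and the partner `[CH2:10]=[O:7]` carries a hydrogen. That group stands directly on an atom that gains a new bond, and C10 is also bonded to O7, the other partner atom that gains one. Three questions are open. How high is the barrier in each reaction? What happens to the two new bonds at the transition state? How evenly do they form?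

Start with the energy. What follows is electronic energy at ωB97M-V/def2-TZVP on geometries from B3LYP-D3(BJ)/def2-SVP in the gas phase wherever nothing else is named, with each barrier counted from the separated molecules. From the hydrogen member to the trifluoromethyl member the barrier in electronic energy above the separated molecules at ωB97M-V/def2-TZVP//B3LYP-D3(BJ)/def2-SVP in the gas phase goes down by 1.6 kcal/mol, from 7.0 kcal/mol to 5.4 kcal/mol. The geometry calculations carry barriers of their own: the barrier in electronic energy above the separated molecules at B3LYP-D3(BJ)/def2-SVP in the gas phase for the hydrogen member, 2.7 kcal/mol, is higher than that for the trifluoromethyl member, 0.6 kcal/mol.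

Now the transition states. The group stands on C10. The bond to look at now is the one that ends there: O8-C10 at the transition state of the hydrogen member, 2.16 Å, is longer than that bond at the transition state of the trifluoromethyl member, 1.99 Å. The partner's other atom, O7, meets C6: C6-O7 at the transition state of the trifluoromethyl member, 2.10 Å, is shorter than that bond at the transition state of the hydrogen member, 2.17 Å. Within each member, set the two distances side by side. O8-C10 at the transition state of the hydrogen member, 2.16 Å, and C6-O7, 2.17 Å, are about the same, and O8-C10 at the transition state of the trifluoromethyl member, 1.99 Å, is shorter than C6-O7, 2.10 Å.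

How far have the new bonds come? Bond orders are Wiberg bond orders in the IAO basis, at B3LYP-D3(BJ)/def2-SVP. O8-C10 and C6-O7 are about equally far along at the transition state of the hydrogen member. Across the pair, the mean share of their change in bond order that the two forming bonds have made at the transition state of the hydrogen member, 17%, is smaller than that at the transition state of the trifluoromethyl member, 24%, and the transition state is early in both members. How evenly do the bonds change? The synchronicity at the transition state of the trifluoromethyl member, 0.83, is smaller than that at the transition state of the hydrogen member, 0.98. Where does the step end? The reaction energy in electronic energy between the separate, relaxed molecules of the two sides at ωB97M-V/def2-TZVP//B3LYP-D3(BJ)/def2-SVP in the gas phase for the hydrogen member, -35.1 kcal/mol, and that for the trifluoromethyl member, -34.1 kcal/mol, are about the same.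

Does the C6-O7 distance at the transition state go along with the barrier here?

In this pair the lower barrier in electronic energy above the separated molecules at ωB97M-V/def2-TZVP//B3LYP-D3(BJ)/def2-SVP in the gas phase goes with the shorter C6-O7 distance at the transition state.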